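The ring of atoms in which the bonds change exists at the saddle point alone, and its members are read from the reaction as drawn, `CN(C)C(=O)[C:8](=[CH2:4])[CH2:7][O:6][C:2](C(F)(F)F)=[NH:5]>>CN(C)C(=O)[C:8]([CH2:4][NH:5][C:2](C(F)(F)F)=[O:6])=[CH2:7]`. In the reactant these six atoms form an open chain: C4 is doubly bonded to C8, C8 carries the dimethylamide group and is joined to C7, C7 is joined to O6, O6 is joined to C2, and C2 carries the trifluoromethyl group and is doubly bonded to N5. The two ends of that chain, C4 and N5, are not bonded to each other. N5-C4 forms and O6-C7 breaks, and at the saddle point the reacting atoms make up a ring of six atoms, in the chair shape. Around that ring the drawn bonds change as well: C2-O6 rises to a double bond, N5-C2 drops to a single bond, C7-C8 rises to a double bond and C8-C4 drops to a single bond. In the product N5 bridges C2 and C4, O6 is bonded to C2 alone, and C7 has become a methylene end. As drawn, from left to right, this step is a [3,3]-sigmatropic rearrangement of an allylic imidate to an amide (the Overman type).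

The saddle point and the minima on both sides were optimised at B3LYP-D3(BJ)/def2-SVP, and every other level here is a single point on those structures. How high is the barrier to this reorganisation? What does a change of level do to that barrier, and what does it do to the reaction energy? What follows is electronic energy at B3LYP-D3(BJ)/def2-SVP in the gas phase, with each barrier counted from the reactant at its lowest located minimum, wherever nothing else is named.

Taking the single points in turn, from B3LYP-D3(BJ)/def2-SVP to M06-2X/def2-TZVP//B3LYP-D3(BJ)/def2-SVP the barrier, counted from the reactant at its lowest located minimum, rises by 6.2 kcal/mol; both barriers are in electronic energy in the gas phase. Next, from B3LYP-D3(BJ)/def2-SVP to PBE0-D3(BJ)/def2-TZVP//B3LYP-D3(BJ)/def2-SVP the barrier, counted from the reactant at its lowest located minimum, rises by 1.8 kcal/mol; both barriers are in electronic energy in the gas phase. For the remaining level, from B3LYP-D3(BJ)/def2-SVP to ωB97X-D/def2-TZVP//B3LYP-D3(BJ)/def2-SVP the barrier, counted from the reactant at its lowest located minimum, rises by 5.1 kcal/mol; both barriers are in electronic energy in the gas phase.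

Now the barriers themselves. With the saddle point and the minima on both sides kept as optimised at B3LYP-D3(BJ)/def2-SVP, the barrier in electronic energy above the reactant at its lowest located minimum in the gas phase comes to 33.0 kcal/mol at B3LYP-D3(BJ)/def2-SVP, 39.2 kcal/mol at M06-2X/def2-TZVP, 34.8 kcal/mol at PBE0-D3(BJ)/def2-TZVP and 38.1 kcal/mol at ωB97X-D/def2-TZVP.

The end point of the step remains, with the levels in the same order. The calculation closes the step with a -20.7 kcal/mol reaction energy at B3LYP-D3(BJ)/def2-SVP in the gas phase, in electronic energy, between the reactant and the product, each at its lowest located minimum. The single-point entries are a -18.0 kcal/mol reaction energy at M06-2X/def2-TZVP//B3LYP-D3(BJ)/def2-SVP in the gas phase, in electronic energy, between the reactant and the product, each at its lowest located minimum and a -20.5 kcal/mol reaction energy at PBE0-D3(BJ)/def2-TZVP//B3LYP-D3(BJ)/def2-SVP in the gas phase, in electronic energy, between the reactant and the product, each at its lowest located minimum. The remaining entry is a -20.1 kcal/mol reaction energy at ωB97X-D/def2-TZVP//B3LYP-D3(BJ)/def2-SVP in the gas phase, in electronic energy, between the reactant and the product, each at its lowest located minimum.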